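How high is the barrier of this step, and which of its several numbers am I supposed to quote?

Let us start with the drawing, before any energy: `[CH2:3]=[S+:1][O-:6].CCC(=O)/[CH:9]=[CH:2]\C>>CCC(=O)[C@@H:9]1[CH2:3][S:1][O:6][C@@H:2]1C`. In the first partner, S1 stands between the methylene carbon C3 and O6, with a positive formal charge on S1 and a negative one on O6. In the second partner, the double bond runs between C9 and C2. C9 carries the propanoyl group, whose carbonyl carbon is directly attached to it, and C2 carries a methyl group. Two bonds form, C3-C9 and O6-C2, while C3-S1 and C9-C2 each drop to a single bond. The product is a ring of five atoms, C9, C3, S1, O6 and C2, with the propanoyl group on C9 and the methyl group on C2.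

The step drawn here, read from left to right, is a 1,3-dipolar cycloaddition of a sulfine (a thiocarbonyl oxide) to an alkene.

Now your question splits in two. Which kind of energy are we quoting? And from which starting point do we count?

We need a convention first: unless something else is named, an energy here is an electronic energy at ωB97M-V/def2-TZVP on geometries from B3LYP-D3(BJ)/def2-SVP in the gas phase, and a barrier is counted from the separated molecules. On that convention, the step has a 16.3 kcal/mol barrier in electronic energy above the separated molecules at ωB97M-V/def2-TZVP//B3LYP-D3(BJ)/def2-SVP in the gas phase.

Let us take the kinds of energy in turn, keeping the same saddle point in view. Zero-point energy is the energy of vibration that a molecule keeps even in its lowest vibrational state. With this term included, the step has an 18.0 kcal/mol barrier in electronic energy with zero-point energy above the separated molecules at ωB97M-V/def2-TZVP//B3LYP-D3(BJ)/def2-SVP in the gas phase. Enthalpy is the next kind, and the calculation assigns a 17.2 kcal/mol barrier in enthalpy above the separated molecules at ωB97M-V/def2-TZVP//B3LYP-D3(BJ)/def2-SVP in the gas phase. Free energy comes after that, with a 30.9 kcal/mol barrier in free energy (harmonic, 1 atm) above the separated molecules at ωB97M-V/def2-TZVP//B3LYP-D3(BJ)/def2-SVP in the gas phase.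

What does the treatment of the low modes do? Here we meet a 31.2 kcal/mol barrier in free energy (low modes after Grimme, 1 atm) above the separated molecules at ωB97M-V/def2-TZVP//B3LYP-D3(BJ)/def2-SVP in the gas phase. And the standard state? Changing it leaves us with a 29.3 kcal/mol barrier in free energy (low modes after Grimme, 1 M) above the separated molecules at ωB97M-V/def2-TZVP//B3LYP-D3(BJ)/def2-SVP in the gas phase. The harmonic treatment at that standard state comes to a 29.0 kcal/mol barrier in free energy (harmonic, 1 M) above the separated molecules at ωB97M-V/def2-TZVP//B3LYP-D3(BJ)/def2-SVP in the gas phase.

Up to here, every count began at the separated molecules. Where else can a count begin? The step also has a 21.0 kcal/mol barrier in electronic energy above the complex of the two partners at ωB97M-V/def2-TZVP//B3LYP-D3(BJ)/def2-SVP in the gas phase. The matching free-energy figure is a 23.9 kcal/mol barrier in free energy (low modes after Grimme, 1 M) above the complex of the two partners at ωB97M-V/def2-TZVP//B3LYP-D3(BJ)/def2-SVP in the gas phase. How far apart do the two zeros lie? At the smaller basis, counted from the complex of the two partners the barrier in electronic energy at B3LYP-D3(BJ)/def2-SVP in the gas phase is 7.5 kcal/mol higher than counted from the separated molecules. The depth of the complex is no sharp number here: in a double-zeta basis close partners borrow each other's basis functions, and that lowers both the complex and the transition state by a few kcal/mol against the separated molecules.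

Where does the step lead, once the saddle point is passed?

The path shows a -36.5 kcal/mol reaction energy in electronic energy between the minima at the two ends of the path at B3LYP-D3(BJ)/def2-SVP in the gas phase.

The calculation also returns a -31.6 kcal/mol reaction energy in electronic energy between the minima at the two ends of the path at ωB97M-V/def2-TZVP//B3LYP-D3(BJ)/def2-SVP in the gas phase.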